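Bonds to sort out in `C/[CH:1]=[N+:9]1\CCC(=O)[N-:4]1.C[CH:3]=[O:6]>>C[C@@H:1]1[N:9]2CCC(=O)[N:4]2[O:6][C@H:3]1C`: C1-C3 forms and N4-O6 forms. C1-N9 drops to a single bond, and C3-O6 drops to a single bond. Nothing in the drawing breaks outright. The partner `C/[CH:1]=[N+:9]1\CCC(=O)[N-:4]1` has one five-membered ring. N9 has the formal positive charge, N4 the formal negative one, and N4 stands next to the ring carbonyl group. The other partner, `C[CH:3]=[O:6]`, is acetaldehyde, with C3 as its carbonyl carbon and O6 as its oxygen. Both C1 and C3 carry a methyl group. The product `C[C@@H]1ON2C(=O)CCN2[C@H]1C` has two five-membered rings sharing a nitrogen-nitrogen bond, and its drawing has no formal charges left.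

The step drawn here, read from left to right, is a 1,3-dipolar cycloaddition of an azomethine imine to a carbonyl group. This way round is one of two ways in which these two partners could add; calculation alone does not settle which way such partners take in an experiment.

This saddle point has the exo shape. Open questions for my notes: how high is the barrier, where does the count start, and how far does the number move with level and medium? And where does the path end up in energy?

The setting, unless another is named: electronic energy, ωB97M-V/def2-TZVP//B3LYP-D3(BJ)/def2-SVP, the gas phase, with a barrier measured from the separated molecules. Taking that setting, the step has a barrier of 19.9 kcal/mol at ωB97M-V/def2-TZVP//B3LYP-D3(BJ)/def2-SVP in the gas phase, in electronic energy, above the separated molecules. The other zero is the complex of the two partners, the minimum at the reactant end of the path. Counted from that complex, the step has a barrier of 28.5 kcal/mol at ωB97M-V/def2-TZVP//B3LYP-D3(BJ)/def2-SVP in the gas phase, in electronic energy, above the complex of the two partners.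

Now the distance between the two zeros, at the level of the geometries. Counted from the complex of the two partners the barrier in electronic energy at B3LYP-D3(BJ)/def2-SVP in the gas phase is 10.8 kcal/mol higher than counted from the separated molecules. The depth of the complex is no sharp number here: in a double-zeta basis close partners borrow each other's basis functions, and that lowers both the complex and the transition state by a few kcal/mol against the separated molecules.

Next comes the level of theory, with the geometries held fixed. One set of structures, the saddle point and the minima on both sides as optimised at B3LYP-D3(BJ)/def2-SVP, gives a barrier in electronic energy above the separated molecules in the gas phase of 16.8 kcal/mol at B3LYP-D3(BJ)/def2-SVP, 22.5 kcal/mol at B3LYP/6-31G(d), 22.8 kcal/mol at M06-2X/def2-TZVP, 18.0 kcal/mol at PBE0-D3(BJ)/def2-TZVP and 19.9 kcal/mol at ωB97M-V/def2-TZVP. Worth keeping each shift against the geometry's own level as a separate line. To begin with, set against B3LYP-D3(BJ)/def2-SVP, B3LYP/6-31G(d)//B3LYP-D3(BJ)/def2-SVP raises the barrier, counted from the separated molecules, by 5.7 kcal/mol; both barriers are in electronic energy in the gas phase. Next, set against B3LYP-D3(BJ)/def2-SVP, M06-2X/def2-TZVP//B3LYP-D3(BJ)/def2-SVP raises the barrier, counted from the separated molecules, by 6.0 kcal/mol; both barriers are in electronic energy in the gas phase. For the third, set against B3LYP-D3(BJ)/def2-SVP, PBE0-D3(BJ)/def2-TZVP//B3LYP-D3(BJ)/def2-SVP raises the barrier, counted from the separated molecules, by 1.2 kcal/mol; both barriers are in electronic energy in the gas phase.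

Medium last, still on the geometries' own level. To start, going from the gas phase to a conductor-like polarizable continuum model of acetonitrile at B3LYP-D3(BJ)/def2-SVP, in electronic energy, raises the barrier, counted from the separated molecules, by 5.1 kcal/mol. Alongside that, going from the gas phase to the SMD (solvation model based on density) continuum model of acetonitrile at B3LYP-D3(BJ)/def2-SVP, in electronic energy, raises the barrier, counted from the separated molecules, by 4.6 kcal/mol. The second solvent comes in here: going from the gas phase to a conductor-like polarizable continuum model of toluene at B3LYP-D3(BJ)/def2-SVP, in electronic energy, raises the barrier, counted from the separated molecules, by 2.7 kcal/mol. Beside it, going from the gas phase to the SMD (solvation model based on density) continuum model of toluene at B3LYP-D3(BJ)/def2-SVP, in electronic energy, raises the barrier, counted from the separated molecules, by 2.9 kcal/mol.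

Last question: where does the step lead? The step has a reaction energy of 23.9 kcal/mol at B3LYP-D3(BJ)/def2-SVP in the gas phase, in electronic energy, between the minima at the two ends of the path. It also has a reaction energy of 16.5 kcal/mol at ωB97M-V/def2-TZVP//B3LYP-D3(BJ)/def2-SVP in the gas phase, in electronic energy, between the minima at the two ends of the path.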